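This molecule has a benzene ring fused to a saturated ring that holds the nitrogen, and that fused benzene ring carries a dichlorophenyl ring through a single bond. The nitrogen bears a fluorinated alcohol chain, and the saturated ring bears another benzene ring with a fluorinated ether.

`c1c[cH:4][c:7](-[c:8]2[c:5]3c(N(C[C@@H](C(F)(F)F)O)[C@H](C[CH2:3]3)c3cccc(OC(C(F)F)(F)F)c3)cc[cH:2]2)[c:6](c1Cl)[Cl:10]`

The moving part is C7-C8. The motion is the passage of two linked aromatic rings through one plane. Next to the axis, C6 bears a chlorine, C4 bears a hydrogen, C5 belongs to a fused ring and C2 bears a hydrogen. Both geometries and energies were obtained with the neural network potential OrbMol v2. In the flat form C6 lines up with C2, and C4 with C5. Only this passage was computed, not the one that brings C6 past C5.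

The forecaster read this as a biaryl with one ortho chlorine and one ortho alkyl group, on different rings. The forecaster held that the rings began almost perpendicular, as any flatter geometry pressed the chlorine against the methylene or a hydrogen, and conjugation gained too little to resist that. In this passage the bulky groups never met each other, yet each had a serious clash with a hydrogen, and the chlorine contact seemed the worse, as the second chlorine buttressed Cl10 and stopped it bending away. The methylene, tied into its ring, was judged able to pucker only a little, though its hydrogens could stagger around H4. At the crossing the forecaster pictured a stretched central bond, splayed exocyclic bonds and slightly buckled rings, which relieved part of the strain. The remote fluorinated chains and the nitrogen substituent were set aside as barely relevant. The forecaster therefore settled on a moderate barrier, well above that of a mono-ortho biaryl and far below that of a locked atropisomer.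

The twist of one ring against the other reads 4° at the top of the barrier, against about 85° in the starting form and about 75° in the final form. The guess of 76° for the twist at the start was about 9° too narrow. The torsion angle C6-C7-C8-C5 measures 175° at the top of the barrier. C7-C8 moves from 1.49 Å in the starting form to 1.52 Å at the top of the barrier and to 1.49 Å in the final form. The angle C7-C8-C2 reads 119° at the top of the barrier, against 119° in the starting form and 118° in the final form. The potential aims to copy ωB97M-V with def2-TZVPD. On the edge where C6 faces C2, the closest contact at the top of the barrier is Cl10···H2 at 2.19 Å. On the edge where C4 faces C5, the closest contact at the top of the barrier is H4···H3 at 1.79 Å. Barriers start from the starting minimum, as gas-phase electronic energy, except where stated. The path crosses a saddle point 25.5 kcal/mol above the start in electronic energy. One initial conformer lies behind the barrier. On the barrier in electronic energy the forecaster said 15.0 kcal/mol, which is 10.5 kcal/mol too low. The same crossing costs 27.3 kcal/mol as the free energy of activation at 298 K (low modes treated after Grimme). The end lies at 0.1 kcal/mol in electronic energy against the start, which counts as level. In free energy at 298 K, end minus start is 0.6 kcal/mol.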